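`COc1ccc([C:8]([CH2:6][CH2:3][CH:9]=[CH2:7])=[CH2:4])cc1`

Take the drawing at its word and nothing further. C8 is an alkene carbon that carries a benzene ring, and that ring has a methoxy group para to the point where C8 is attached. C8 is double-bonded to C4, a methylene end, and single-bonded to C6. C6 and C3 are two methylene carbons in a row; C3 is bonded to C9, and C9 is double-bonded to C7, the second methylene end. Apart from the chain itself, hydrogen alone sits on C3, C4, C6, C7 and C9.

The step as drawn is `COc1ccc([C:8]([CH2:6][CH2:3][CH:9]=[CH2:7])=[CH2:4])cc1>>COc1ccc([C:8](=[CH2:6])[CH2:4][CH2:7][CH:9]=[CH2:3])cc1`. Count along the chain: C4, C8, C6, C3, C9, C7, six carbons with a double bond at each end. In the drawing, C7-C4 forms and C3-C6 breaks. C9-C3 rises to a double bond and C7-C9 drops to a single bond; C6-C8 rises to a double bond and C8-C4 drops to a single bond. Read the right-hand side with the same care: C8 keeps its ring, is double-bonded to C6 and single-bonded to C4, and the chain runs on through C7 to C9, which is double-bonded to C3. As drawn, from left to right, this step is a Cope rearrangement. The molecules on the two sides of this step are the same, though atoms have changed places: the step is degenerate.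

A drawing gives atoms and bonds; distances, energies and the order of events come from the calculation alone. A sceptic asks for the terms of any number: the level is B3LYP-D3(BJ)/def2-SVP in the gas phase, the energies are given in electronic energy and a barrier is counted from the minimum at the reactant end of the path, unless something else is named. For the bonds, bond orders are Wiberg bond orders in the IAO basis and charges are IAO charges.

Where on the path does the transition state stand? The transition state comes at 51% of the stretch of the path in which the bonds change. At that saddle point the reacting atoms form a ring of six atoms, in a chair. What do C7-C4 and C3-C6 look like there? 51% into the stretch of the path in which the bonds change, the electronic energy at B3LYP-D3(BJ)/def2-SVP in the gas phase stands at 30.2 kcal/mol above the minimum at the reactant end of the path; C7-C4 is 1.79 Å long (bond order 0.69), C3-C6 is 1.80 Å long (0.67). Two bonds at one point are still a thin basis, so how far has the change in bond order gone at this saddle point? The two forming and breaking bonds have made 51% of their change in bond order at the transition state, on average: by that measure (under 40% early, over 60% late) it is central; where it lies on the way, in per cent of the stretch, is another measure.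

How high does the saddle point stand? The calculation gives a barrier that comes to 30.2 kcal/mol in electronic energy above the minimum at the reactant end of the path at B3LYP-D3(BJ)/def2-SVP in the gas phase. Beside it stands a barrier that comes to 36.9 kcal/mol in electronic energy above the minimum at the reactant end of the path at ωB97M-V/def2-TZVP//B3LYP-D3(BJ)/def2-SVP in the gas phase.

Do C7-C4 and C3-C6 change together, or one after the other? Along the path C3-C6 lags behind C7-C4. Which of the two is further along at the transition state itself? At the transition state, C7-C4 is further along than C3-C6. And where does each bond pass the middle of its change? C7-C4 is half changed at 40% of the stretch of the path in which the bonds change, and C3-C6 is half changed at 60% of that stretch. Along the path the bonds change in one stage.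

How much of C3-C6 remains at the close of the stretch, and how firm is C7-C4 there? 100% into the stretch of the path in which the bonds change, the electronic energy at B3LYP-D3(BJ)/def2-SVP in the gas phase stands at 10.0 kcal/mol above the minimum at the reactant end of the path; C7-C4 is 1.58 Å long (bond order 0.95), C3-C6 is 2.60 Å long (0.06). The path goes on beyond the point at 100% of that stretch: the energy there is still 10.0 kcal/mol above the minimum at the product end of the path. The calculation puts a reaction energy of 0.0 kcal/mol in electronic energy between the minima at the two ends of the path at B3LYP-D3(BJ)/def2-SVP in the gas phase.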